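The forecaster had the drawn structures and the list of bonds that change, and it had no number from the calculation. The step as drawn is `C[Si](C)(C)[C:5]1=[CH:7][CH2:3][S:9](=O)(=O)[C@@H:6]1C>>C[Si](C)(C)/[C:5](=[CH:6]/C)[CH:7]=[CH2:3].O=[S:9]=O`. As drawn, from left to right, this step is a cheletropic loss of sulfur dioxide from a 3-sulfolene to a diene. The starting material is a five-membered ring. S9 carries two oxygens and is bonded to C3, a methylene, and to C6, which bears a methyl group. C5 bears the trimethylsilyl group and is double-bonded to C7. On the right of the arrow, C6-S9 and C3-S9 are gone and sulfur dioxide has left. What remains is an open chain with double bonds at C6-C5 and C7-C3, joined by the single bond C5-C7.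

That is all anyone can read from the drawing, so the forecaster had to reason from the groups. The forecaster reasoned that the methyl group on C6 should steady that carbon as its bond to sulfur came apart. It reasoned that C6-S9 should be the more stretched of the two bonds at the saddle point. The forecaster thought that the bond at the unsubstituted methylene C3 would stay shorter. For the height of the climb, the forecaster began from a bare ring of this type. It reasoned that the methyl group on C6 and the trimethylsilyl group on C5 should trim that height. The forecaster judged that bond breaking would be advanced but unfinished at the saddle point. The forecaster concluded that the transition state would be central.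

Now to the calculation, and to the overall shape of the route. The path runs in one stage. A synthetic chemist looks at the bonds to sulfur next. The optimised reactant has C6-S9 measuring 1.86 Å at the reactant end of the path, and the saddle point has C6-S9 measuring 2.28 Å at the transition state. The forecast of 2.58 Å for C6-S9 was 0.30 Å too long. The methylene side starts with C3-S9 measuring 1.84 Å at the reactant end of the path, and the saddle point has C3-S9 measuring 2.42 Å at the transition state. The forecast of 2.32 Å for C3-S9 was 0.10 Å too short, which counts as a hit. Side by side, C3-S9 at the transition state, 2.42 Å, is longer than C6-S9, 2.28 Å. The blind forecast that C6-S9 would be the more stretched of the two bonds does not hold.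

To follow the electrons and the bonding along the way, the charges are IAO charges and the bond orders are of Wiberg's kind, in the IAO basis, at B3LYP-D3(BJ)/def2-SVP. The sulfur atom appears as S9 with a charge of 1.89 e at the reactant end of the path and S9 with a charge of 1.49 e at the transition state. The methyl-bearing carbon appears as C6 with a charge of -0.27 e at the reactant end of the path and C6 with a charge of -0.15 e at the transition state. The methylene carbon appears as C3 with a charge of -0.45 e at the reactant end of the path and C3 with a charge of -0.31 e at the transition state. Along the carbon chain, the saddle point has a bond order of 1.32 for C6-C5, a bond order of 1.42 for C7-C3 and a bond order of 1.47 for C5-C7. The two bonds to sulfur come in with a bond order of 0.36 for C6-S9 and a bond order of 0.30 for C3-S9. C6-S9 stands at 54% of its change in bond order, and C3-S9 stands at 61% of its change in bond order. On average the two breaking bonds stand at 57% of their change in bond order, and the calculation has a synchronicity of 0.94 at the transition state. The blind forecast that the transition state would be central holds: the transition state is central.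

That leaves the energy, the number a chemist planning this step wants. The level is ωB97M-V/def2-TZVP//B3LYP-D3(BJ)/def2-SVP in the gas phase and the energies are given in enthalpy, unless something else is named; a barrier is counted from the reactant at its lowest located minimum. Between the two sides of the arrow the calculation has a 19.2 kcal/mol reaction energy in enthalpy between the separate, relaxed molecules of the two sides at ωB97M-V/def2-TZVP//B3LYP-D3(BJ)/def2-SVP in the gas phase. A continuum solvent can be tried on the climb as well. Going from the gas phase to the SMD (solvation model based on density) continuum model of toluene at B3LYP-D3(BJ)/def2-SVP, in electronic energy, raises the barrier, counted from the reactant at its lowest located minimum, by 1.2 kcal/mol. For the polar medium, going from the gas phase to the SMD (solvation model based on density) continuum model of acetonitrile at B3LYP-D3(BJ)/def2-SVP, in electronic energy, raises the barrier, counted from the reactant at its lowest located minimum, by 2.2 kcal/mol. The height of the climb itself comes from several functionals. Keeping the structures of the saddle point and of the minima on both sides as B3LYP-D3(BJ)/def2-SVP gave them, the barrier in enthalpy above the reactant at its lowest located minimum in the gas phase is 20.8 kcal/mol at B3LYP-D3(BJ)/def2-SVP, 27.1 kcal/mol at B3LYP-D3(BJ)/def2-TZVP, 30.4 kcal/mol at M06-2X/6-311+G(d,p), 35.0 kcal/mol at PBE0-D3(BJ)/def2-TZVP and 36.3 kcal/mol at ωB97M-V/def2-TZVP. The blind forecast of 31.0 kcal/mol for the barrier in enthalpy above the reactant at its lowest located minimum at ωB97M-V/def2-TZVP//B3LYP-D3(BJ)/def2-SVP in the gas phase was 5.3 kcal/mol too low.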